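The bonds at stake in `CO[C:7]1=[CH:9][C@@H:6]2[C:2](=O)[O:8][C@H:5]1[C:3](C)=[C:1]2SC>>CO[c:7]1[cH:9][cH:6][c:1](SC)[c:3](C)[cH:5]1.O=[C:2]=[O:8]` are two, and both have to be broken: C6-C2 and C5-O8; no atoms that stood apart become bonded. The reactant is a single molecule in which C6 and C5 are joined by three separate links. One link is a lactone unit of two atoms: C2, which carries a doubly bonded oxygen and is bonded to C6, and O8, which joins C2 to C5. Another runs from C6 through C9 and C7 to C5, with a double bond between C9 and C7. The remaining link runs from C6 through C1 and C3 to C5, with a double bond between C1 and C3. C7, next to C5, bears a methoxy group, and C3, on the other side of C5, bears a methyl group. C1, next to C6, bears a methylthio group, while C9, on the other side of C6, bears a hydrogen. C2 and O8 leave as carbon dioxide, in which O8-C2 rises to a double bond. The carbons C6, C9, C7, C5, C3 and C1 make up the new benzene ring, with C6 and C5 left bearing one hydrogen each. This reaction's class has a card (a summary in numbers, counted over reactions of one class), which rests on 47 reactions of our own computing; each is, as drawn, a retro-Diels-Alder loss of carbon dioxide from the bicyclic adduct of a 2-pyrone and an alkyne; without exception they start from the adduct of 2-pyrone, or a 2-pyrone with one group at position 3, 4, 5 or 6, and a disubstituted alkyne; in all they have 11 to 15 non-hydrogen atoms. Measured from the minimum at the reactant end of the path, every barrier here is an electronic energy at ωB97M-V/def2-TZVP//B3LYP-D3(BJ)/def2-SVP in the gas phase. The barriers on the card centre on a median of 19.2 kcal/mol and, for eight of ten, stay between 16.9 kcal/mol and 21.3 kcal/mol. For a member left out, the estimate by the others' median lies 1.9 kcal/mol from its calculated barrier on the mean; it comes within two kcal/mol for 68% of the members. For this reaction, left out of the count, the card says 19.2 kcal/mol. Calculated, this reaction's barrier is 20.4 kcal/mol. The range of eight in ten of the card's barriers has this one inside it. The estimate is 1.2 kcal/mol too low; this miss is smaller than the card's mean error, 1.9 kcal/mol. At the saddle point, the card has C6-C2 between 1.67 Å and 1.81 Å in eight of ten reactions and estimates 1.74 Å; calculated: 1.67 Å; the card has C5-O8 between 1.88 Å and 1.96 Å in eight of ten reactions and estimates 1.93 Å; calculated: 1.95 Å.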